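Look at the drawing and ask what sits on the atoms that will react: `C/[N:3]=[N+:1](\C)[N-:2]c1cccc(Cl)c1.C[C:6]#[CH:5]>>C[N:3]1[N:1](C)[N:2](c2cccc(Cl)c2)[CH:5]=[C:6]1C`. The step drawn here, read from left to right, is a 1,3-dipolar cycloaddition of an azimine to an alkyne. What is the left-hand molecule? It is `C/[N:3]=[N+:1](\C)[N-:2]c1cccc(Cl)c1`, a chain of three nitrogens: N1 in the middle carries the formal plus charge and a methyl group, N2 at one end carries the formal minus charge and a meta-chlorophenyl group, and N3 at the other end carries a methyl group of its own. N3 is joined to N1 by a double bond. And its partner? That is `[CH:5]#[C:6]C`, propyne, whose triple bond joins C5, bearing a hydrogen, to C6, bearing a methyl group. What do you find on the right-hand side? One molecule, `C[C:6]1=[CH:5][N:2](c2cccc(Cl)c2)[N:1](C)[N:3]1C`, with a ring of five atoms: three nitrogens and two carbons. Which bonds are new there? Two bonds form, N3-C6 and N2-C5. You can pair the ends by their groups: the methyl-bearing nitrogen N3 is bonded to the methyl-bearing carbon C6, and the aryl-bearing nitrogen N2 to the hydrogen-bearing carbon C5. And what is gone? N3-N1 drops to a single bond, and C6-C5, a triple bond on the left, is a double bond on the right. The formal charges on N1 and N2 are gone too, and the product is a neutral molecule as drawn. Throughout this class two molecules become one; geometries, harmonic frequencies and energies are all computed at B3LYP-D3(BJ)/def2-SVP in the gas phase; each reaction energy is the difference between the separate, relaxed molecules of the two sides: what the product side has, less what the reactant side has. A correction of +4.0 kcal/mol leads from this step's reaction energy of -55.3 kcal/mol in electronic energy to -51.3 kcal/mol with zero-point energy. Zero-point energy is what vibrations hold even at absolute zero; two molecules end as one, so free motion has turned into further vibrations, and the product side holds more zero-point energy. Taking every class together, over 22,029 computed steps in which two molecules become one, none larger than 28 non-hydrogen atoms, the median of the corrections is +4.5 kcal/mol and four in five fall between +3.4 kcal/mol and +5.6 kcal/mol; for a similar step of a class not counted here: add 4.5 kcal/mol to its electronic reaction energy; margin 1.1 kcal/mol. That count is mostly of cycloadditions, though, and a whole class of any kind can lie outside its margin. The 413 steps counted for this class have their median correction at +4.1 kcal/mol, and four in five of the corrections lie between +3.6 kcal/mol and +4.5 kcal/mol; this step lies inside that range. The class's rule gives a further step's reaction energy with zero-point energy as its electronic reaction energy plus 4.1 kcal/mol, give or take 0.5 kcal/mol, that range's farthest reach from its median; both margins are on the correction between the two kinds of energy, neither on the level's own error. For this step the count of molecules alone leads to -50.8 kcal/mol, the calculation to -51.3 kcal/mol: a gap of 0.5 kcal/mol, inside the count's margin of 1.1 kcal/mol. By the class's median, -55.3 kcal/mol plus 4.1 kcal/mol, the estimate for this step is -51.2 kcal/mol: a gap of 0.1 kcal/mol to the computed -51.3 kcal/mol, inside the class's margin of 0.5 kcal/mol; of the two the class's rule lands nearer.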